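Question: for the step `Cn1cc[n:2]c1.C1CC[CH:8]([Br:9])C1>>Cn1cc[n+:2]([CH:8]2CCCC2)c1.[Br-:9]`, which bonds change, how high is the barrier, and what does the transition state look like?

On seeing the structures, the forecaster thought that N2 would attack C8 from the side opposite Br9 and that Br9 would depart as bromide. The forecaster reasoned that the lone pair of N2 should make it a good neutral nucleophile. The forecaster argued that the two ring carbons flanking C8 would stand in the way of that approach and would raise the barrier. It thought that the flexible five-membered ring should soften this penalty somewhat. It reasoned that bromide should be a good leaving group, so that breaking C8-Br9 should not be very demanding. From these points the forecaster inferred a single figure for the barrier above the preformed complex. For the geometry the forecaster expected both changing bonds to be extended by a comparable fraction. It assumed that C8 would be near planar and that the separation of charge would stand midway. The forecaster concluded that the transition state would be central.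

As drawn, from left to right, this step is a Menshutkin-type alkylation of an azine or azole at nitrogen by an alkyl halide.

Partner A is `Cn1cc[n:2]c1`, which bears N2, and partner B is `[Br:9][CH:8]1CCCC1`, which bears C8 and Br9. The methyl group of partner A stands on the other ring nitrogen. Partner B is a five-membered carbon ring with one bromine. Both reactants are neutral as drawn, while the product side holds a ring cation and a bromide anion. N2-C8 forms and C8-Br9 breaks.

Two lengths frame the path: C8-Br9 measuring 2.03 Å at the reactant end of the path and N2-C8 measuring 1.48 Å at the product end of the path. The optimised transition state has N2-C8 measuring 2.43 Å at the transition state; the forecast of 2.15 Å for N2-C8 turned out 0.28 Å too short. On the other changing bond, the saddle point has C8-Br9 measuring 2.67 Å; the forecast of 2.45 Å for C8-Br9 turned out 0.22 Å too short. At the saddle point N2-C8 is extended by a larger fraction than C8-Br9, whereas the forecaster had expected comparable fractions. The same structure has an angle N2-C8-Br9 of 155° at the transition state.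

The energies come next. The setting, unless another is named: electronic energy, B3LYP-D3(BJ)/ma-def2-SVP (with p functions on hydrogen), a conductor-like polarizable continuum model of acetonitrile, with a barrier measured from the complex of the two partners; the geometries were optimised in that medium too. Among the frontier orbitals of the two partners, the gap from the HOMO of partner A to the LUMO of partner B, 6.0 eV, is smaller than the gap from the HOMO of partner B to the LUMO of partner A, 7.7 eV. Over the whole step the calculation gives a -26.0 kcal/mol reaction energy in electronic energy between the minima at the two ends of the path at B3LYP-D3(BJ)/ma-def2-SVP (with p functions on hydrogen) in a conductor-like polarizable continuum model of acetonitrile. The electronic distortion energy of partner B at B3LYP-D3(BJ)/ma-def2-SVP (with p functions on hydrogen) in a conductor-like polarizable continuum model of acetonitrile, 17.9 kcal/mol, is larger than that of partner A, 0.1 kcal/mol. The climb to the saddle point comes out as a barrier of 16.3 kcal/mol in electronic energy above the complex of the two partners at B3LYP-D3(BJ)/ma-def2-SVP (with p functions on hydrogen) in a conductor-like polarizable continuum model of acetonitrile. The blind forecast of 22.0 kcal/mol for the barrier in electronic energy above the complex of the two partners at B3LYP-D3(BJ)/ma-def2-SVP (with p functions on hydrogen) in a conductor-like polarizable continuum model of acetonitrile turned out 5.7 kcal/mol too high.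

How far have the bonds come at that point? Bond orders are Wiberg bond orders in the IAO basis and charges are IAO charges. Partner A has given up 0.15 e of charge at the transition state, and partner B has taken up 0.15 e of charge at the transition state. At the departing atom the computed charges are Br9 with a charge of -0.19 e at the reactant end of the path and Br9 with a charge of -0.71 e at the transition state. The saddle point carries an N2-C8 bond order of 0.19 and a C8-Br9 bond order of 0.39. N2-C8 has covered 20% of the way to its product bond order, and C8-Br9 has covered 58% of the way to its product bond order. C8-Br9 is further along than N2-C8 at the transition state. The path has a single stage. The two forming and breaking bonds have made 39% of their change in bond order on average at the transition state. The blind forecast that the transition state would be central does not hold: this is an early transition state.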